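I start with the drawing: `C[C:4]#[N+:6][O-:5].C/[N:3]=[CH:1]/CC(F)(F)F>>C[C:4]1=[N:6][O:5][C@@H:1](CC(F)(F)F)[N:3]1C`. C4 carries a methyl group and is bonded to N6, which is bonded to O5. N6 bears a formal positive charge and O5 a formal negative one. In the other molecule, N3 carries a methyl group. C1 carries one hydrogen and a methylene, and the trifluoromethyl group sits on that methylene, one carbon away from C1. Partner A is `C[C:4]#[N+:6][O-:5]`, which bears C4, O5 and N6, and partner B is `C/[N:3]=[CH:1]/CC(F)(F)F`, which bears C1 and N3. The step drawn here, read from left to right, is a 1,3-dipolar cycloaddition of a nitrile oxide to an imine.

Now I list the bond changes. C4-N3 forms. O5-C1 forms. The product ring holds five atoms: C1, N3, C4, N6 and O5. N3-C1 drops to a single bond. C4-N6 is drawn triple on the left and double on the right.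

That leaves me with open questions. Do the two new bonds arise in one stage, or does an intermediate lie between? The path has a single stage. Good, I have one saddle point to examine.

How long are the new contacts there? The optimised structure has lengths of 2.02 Å for C4-N3 and 2.40 Å for O5-C1 at the transition state. The product end has a C4-N3 distance of 1.39 Å at the product end of the path and an O5-C1 distance of 1.43 Å.

How far has each new bond come? I need a measure for that. The bond orders are of Wiberg's kind, in the IAO basis and the charges are IAO charges, at B3LYP-D3(BJ)/def2-SVP. I take C4-N3 and O5-C1 in turn: C4-N3 has made 30% of its change in bond order at the transition state, and O5-C1 has made 19% of its change in bond order. Along the path O5-C1 lags behind C4-N3. The two drawn multiple bonds stand at a bond order of 2.10 for C4-N6 at the transition state and a bond order of 1.70 for N3-C1.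

Where does this point lie between the two ends? On average the two forming bonds stand at 25% of their change in bond order, and the saddle point is early.

Which partner gives electrons on the way there? Partner B has given up 0.06 e of charge at the transition state, and partner A has taken up 0.06 e of charge at the transition state.

Next come the energies, so I fix the convention. The level is ωB97M-V/def2-TZVP//B3LYP-D3(BJ)/def2-SVP in the gas phase and the energies are given in electronic energy with zero-point energy, unless something else is named; a barrier is counted from the separated molecules. What does it cost to bend each partner into shape? The electronic distortion energy of partner A at B3LYP-D3(BJ)/def2-SVP in the gas phase, 20.4 kcal/mol, is larger than that of partner B, 2.9 kcal/mol. Against that cost stands an electronic interaction energy of -16.0 kcal/mol between the two distorted partners at the transition state at B3LYP-D3(BJ)/def2-SVP in the gas phase.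

How high is the pass, then? The calculation gives a barrier of 11.7 kcal/mol in electronic energy with zero-point energy above the separated molecules at ωB97M-V/def2-TZVP//B3LYP-D3(BJ)/def2-SVP in the gas phase.

Where does the step end? The closed ring lies at a reaction energy of -41.2 kcal/mol in electronic energy with zero-point energy between the separate, relaxed molecules of the two sides at ωB97M-V/def2-TZVP//B3LYP-D3(BJ)/def2-SVP in the gas phase.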